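`C[N:9]=[N+:6]=[N-:1].CC(=O)OC[C:4]#[C:7]C`

The ring in which the bonds change has five atoms: N9, N6 and N1 of the azide `CN=[N+]=[N-]` and C4 and C7 of the alkyne, as drawn for the acetoxymethyl member in `C[N:9]=[N+:6]=[N-:1].CC(=O)OC[C:4]#[C:7]C>>CC(=O)OC[c:4]1[n:1][n:6][n:9](C)[c:7]1C`. Two bonds form in the same step, N9-C7 and N1-C4, and the new ring is a triazole with a methyl group on N9 and another on C7. A second reaction, `C[N:9]=[N+:6]=[N-:1].C[C:7]#[C:4]C(F)F>>C[n:9]1[n:6][n:1][c:4](C(F)F)[c:7]1C`, keeps the azide and the methyl group on C7 and exchanges one group alone: the alkyne `C[C:7]#[C:4]COC(C)=O` carries an acetoxymethyl group on C4, and the alkyne `C[C:7]#[C:4]C(F)F` carries a difluoromethyl group in that place. The varied group therefore sits directly on an atom that gains a bond. The carbon of the group bonded to C4 bears two hydrogens and the oxygen of the ester in the acetoxymethyl member, and one hydrogen and two fluorines in the difluoromethyl member. What does this one exchange do to the barrier? Unless the sentence names something else, read every energy as electronic energy at ωB97M-V/def2-TZVP on geometries from B3LYP-D3(BJ)/def2-SVP in the gas phase and every barrier as measured from the complex of the two partners. As for the barrier, from the acetoxymethyl member to the difluoromethyl member the barrier in electronic energy above the complex of the two partners at ωB97M-V/def2-TZVP//B3LYP-D3(BJ)/def2-SVP in the gas phase goes down by 1.6 kcal/mol, from 25.5 kcal/mol to 23.9 kcal/mol. The next place to look is the transition state of each member, where the reacting atoms form the ring of five. For what comes now, the charges are IAO charges and the bond orders are of Wiberg's kind, in the IAO basis, at B3LYP-D3(BJ)/def2-SVP. The group stands on C4. The bond to ask about next is N1-C4, the new bond at this carbon. How does it stand beside N9-C7 in the acetoxymethyl member? At the transition state of the acetoxymethyl member, N1-C4 and N9-C7 are about equally far along. And with the difluoromethyl group on the same carbon? At the transition state of the difluoromethyl member, N1-C4 and N9-C7 are about equally far along. Where on the path do the two saddle points lie? In the calculation, the transition state is early in both members. Progress and charge at the nitrogen ends come next. The two members are about the same in the mean share of their change in bond order that the two forming bonds have made, the charge on N9, the charge on N1 and the synchronicity, all at the transition state. What differs sits at the two alkyne carbons. At C4, the carbon that carries the group, the charge on C4 at the transition state of the acetoxymethyl member, -0.08 e, is more positive than that at the transition state of the difluoromethyl member, -0.12 e. At C7, the carbon with the methyl group, the charge on C7 at the transition state of the difluoromethyl member, 0.03 e, is more positive than that at the transition state of the acetoxymethyl member, 0.00 e. Both paths end in a triazole, and for these two ends the reaction energy in electronic energy between the minima at the two ends of the path at ωB97M-V/def2-TZVP//B3LYP-D3(BJ)/def2-SVP in the gas phase for the difluoromethyl member, -73.9 kcal/mol, is lower than that for the acetoxymethyl member, -69.0 kcal/mol. A second pair of barriers comes from the calculation that supplied the geometries: a barrier for the acetoxymethyl member of 22.8 kcal/mol in electronic energy above the complex of the two partners at B3LYP-D3(BJ)/def2-SVP in the gas phase and a barrier for the difluoromethyl member of 20.8 kcal/mol in electronic energy above the complex of the two partners at B3LYP-D3(BJ)/def2-SVP in the gas phase.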